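Which bonds have to be made and broken in `COC[C:1](=[O:3])/[CH:7]=[C:6](/C)[O:2][CH:5]=O>>COC/[C:1]([O:3][CH:5]=O)=[CH:7]/[C:6](C)=[O:2]`? O3-C5 forms and O2-C5 breaks, and those are the only two bonds that appear or vanish as drawn. The step drawn here, read from left to right, is a 1,5-shift of an acyl group between the two oxygens of an enol ester of a 1,3-dicarbonyl compound.

Let us read the two structures, then. What is the reactant? In `COC[C:1](=[O:3])/[CH:7]=[C:6](/C)[O:2][CH:5]=O` you have a chain of five atoms running O3, C1, C7, C6, O2. O3 is the oxygen of a ketone at C1, and O2 is an enol oxygen at C6. C5 is the carbon of a formyl group: it bears one hydrogen and a doubly bonded oxygen of its own, and in the reactant it hangs on O2. Keep your eye on C5, the atom that passes from O2 to O3.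

What is the product? In `COC/[C:1](=[CH:7]/[C:6](C)=[O:2])[O:3][CH:5]=O` the same chain is there, and the formyl group hangs on O3. Now O2 is the ketone oxygen, at C6, and O3 is the enol oxygen, at C1.

What happens to the bonds in between? C1-C7 rises to a double bond. C6-O2 rises to a double bond. O3-C1 drops to a single bond. C7-C6 drops to a single bond. As drawn, the reactant has its double bonds in O3-C1 and C7-C6; the product has them in C1-C7 and C6-O2.

And what does this step bear at the reacting atoms? C1 carries a methoxymethyl group, joined through its methylene carbon. C6 carries a methyl group. C7, the middle carbon of the chain, carries one hydrogen. C5 carries only its hydrogen and its own carbonyl oxygen.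

Are the two ends of the chain alike? They are different, with a methyl group at one end and a methoxymethyl group at the other. The product is an isomer of the reactant and a different molecule, with the formate on the side of the methoxymethyl group.

Where, on the path between these two structures, does the saddle point lie?

How far a bond has come means the share that it has made of its change in Wiberg bond order between the path's two ends; energies are electronic, at B3LYP-D3(BJ)/def2-SVP, in the gas phase, counted from the minimum at the reactant end of the path. 11.6 kcal/mol is the barrier, +1.1 kcal/mol the reaction energy. The saddle point in numbers: O3-C5 1.68 Å (bond order 0.54) and O2-C5 1.70 Å (bond order 0.51). The 73 steps of its class, computed alike, have a median of 50% for how far the two forming and breaking bonds have come at the saddle point, and eight of ten lie between 49% and 51%; here it is 52% on the mean: this step lies at the upper edge of that span. Of these steps the half with a reaction energy of +0.3 kcal/mol or under has its saddle points at a median of 50%, the other half at 51%: in this class the two halves do not part clearly; this step is of the half with the higher reaction energies. Three classes computed alike, in the order of their median reaction energies, each with that median and with the median of how far the bonds have come at its saddle points: 1,461 steps of the kind a 1,3-dipolar cycloaddition of a nitrile oxide to an alkene: -34.6 kcal/mol, 26%; 165 steps of the kind a hetero-Diels-Alder reaction of a heterodiene with an alkene: -29.0 kcal/mol, 35%; this step's own class, 73 steps: +0.3 kcal/mol, 50%. At the more reliable ωB97M-V/def2-TZVP the median reaction energy for the 1,3-dipolar cycloaddition of a nitrile oxide to an alkene would be about -45 kcal/mol in place of -34.6 kcal/mol.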